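Trust nothing yet but the drawings: the first reaction is `C=[C:5]=[CH2:15].[N-:4]=[N+:1]=[NH:9]>>C=[C:5]1[NH:9][N:1]=[N:4][CH2:15]1`, and the second reaction is `[H]/[O+]=[CH:6]\[O:7]/[CH:13]=[CH:11]/[O-].[CH4:8]>>O=[CH:11][CH2:13][O:7][CH:6](O)[CH3:8]`. Of allene meeting hydrogen azide and methane meeting an oxygen chain with a plus and a minus charge, which has the higher barrier, and how does the gap between the two barriers move on the way from electronic energy to free energy?

Start with what can be checked by eye. The first reaction joins allene, `C=[C:5]=[CH2:15]`, to hydrogen azide, `[N-:4]=[N+:1]=[NH:9]`. Allene is a row of three carbons with two double bonds meeting at the central carbon, C5; C15 is one end carbon, and the other end carbon bears no label. Every hydrogen of allene sits on those two end carbons, and C5 bears none. Hydrogen azide is a chain of three nitrogens: N4 at one end with a formal minus charge, N1 in the middle with a formal plus charge, N9 at the other end with its hydrogen. Now read the arrow. C15-N4 forms at one end of the nitrogen chain. N9-C5 forms at the other end. Those two new bonds close a ring, and counting it atom by atom gives C5, N9, N1, N4 and C15: five atoms in `C=[C:5]1[NH:9][N:1]=[N:4][CH2:15]1`. C15-C5 drops to a single bond. N9-N1 drops to a single bond. A double bond joins N1 and N4 in both drawings, and both formal charges are gone from the product. C5 keeps its double bond to the unlabelled end carbon, which now stands outside the ring as a methylene group. N9 keeps its hydrogen and C15 keeps its own, so nothing in this drawing moves a hydrogen from one atom to another.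

The second reaction deserves the same suspicion. One partner is `[H]/[O+]=[CH:6]\[O:7]/[CH:13]=[CH:11]/[O-]`, an open chain. Walk along it: an oxygen with a hydrogen and a formal plus charge, double-bonded to C6; then C6, which bears a hydrogen; then the bridging oxygen O7; then C13 double-bonded to C11, each with a hydrogen; and on C11 an oxygen with a formal minus charge. The other partner is methane, `[CH4:8]`, with C8 as its carbon and H8 as the name for one of its hydrogens. C8-H8 breaks. C13-H8 forms, and H8 ends on a carbon of the other partner. C6-C8 forms, and the methyl group left from methane stands on C6. C13-C11 drops to a single bond, as does the bond from C6 to the protonated oxygen, and the bond from C11 to its oxygen rises to a double bond. O7 links C6 to C13 by single bonds in both drawings. The product, `O=[CH:11][CH2:13][O:7][CH:6](O)[CH3:8]`, is an open chain with no ring: C11 now belongs to an aldehyde group, C6 bears a hydroxyl group, a methyl group and O7, and both formal charges are gone.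

Lay the two accounts next to each other. Each drawing forms two bonds, each starts with a partner bearing a formal plus and a formal minus charge, and each product has lost both charges. Each also turns a carbon-carbon double bond of the starting drawing into a single bond. The contrasts are plain too: a ring of five atoms in the one product, an open chain in the other; a nitrogen chain in the one, an oxygen-bearing chain in the other. Looking at the changing bonds in both drawings, one or more of the bonds that form or break in the second reaction end at a hydrogen atom, in the first reaction none does; both start from two molecules and end as one; the two are paired because their electronic barriers lie within 5.0 kcal/mol, their heavy atoms within three, they share no molecule and are not of one class.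

The level is ωB97M-V/def2-TZVP on geometries from B3LYP-D3(BJ)/def2-SVP in the gas phase throughout; each barrier is counted from the separated molecules. A frequency calculation at B3LYP-D3(BJ)/def2-SVP gives the zero-point and thermal terms; the temperature is 298.15 K. The first reaction's barrier in kcal/mol: electronic energy 23.1; with zero-point energy 24.9; enthalpy 23.9; free energy (harmonic, 1 atm) 35.0; free energy (low modes after Grimme, 1 M) 33.2. For the second reaction, in kcal/mol: 18.6 in electronic energy, 18.8 with zero-point energy, 17.4 as an enthalpy, 28.5 as a free energy (harmonic, 1 atm), 26.4 as a free energy (low modes after Grimme, 1 M). At 298.15 K a move of the standard state from 1 atm to 1 M takes 1.9 kcal/mol (RT ln 24.46) off both free-energy barriers: two molecules become one saddle point in each reaction. The low modes' treatment after Grimme moves the first reaction's barrier by +0.1 and the second's by -0.2 kcal/mol in the last step, apart from the standard state.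

In electronic energy the first reaction's barrier is the higher by 4.5 kcal/mol, in free energy (low modes after Grimme, 1 M) by 6.8 kcal/mol: the gap has grown by 2.3 kcal/mol. Zero-point energy changes the first reaction's barrier less the second's by +1.6, the step to enthalpy by +0.4, the step to free energy by 0.0 and the last step by +0.3 kcal/mol; a plus raises the first reaction's barrier against the second's. No other step moves the gap as far as zero-point energy does; among pairs of this kind (a hydrogen at the changing bonds in one reaction alone; both from two molecules to one) chosen as this one is, computed alike, in which one step leads at all, it is that step in 57 of every 100. Zero-point energy shifts the second reaction's barrier by +0.2 and the first reaction's by +1.8 kcal/mol; the lower of the two steps is the second reaction's.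

In the second reaction as drawn, C8-H8 sits in methane, the uncharged partner. Counted off the drawings, the first reaction has five bonds to hydrogen at its start and the second eight. Above 2,500 cm-1 the first reaction has five modes in the two separate molecules and five at the saddle point, the second eight and seven; in both the first count equals the number of bonds to hydrogen atoms; in the second reaction one bond to hydrogen breaks, C8-H8, and one such mode is missing at the saddle point; in the first reaction none breaks and none is missing. The first reaction's zero-point step has +0.1 from the modes above 2,500 cm-1 and +1.7 kcal/mol from all other modes together, the second's -4.9 and +5.1 kcal/mol: the part of the modes above 2,500 cm-1 is the lower in the second reaction. In the second reaction all other modes together give back about what the modes above 2,500 cm-1 take. In this pair, as in 67 of 100 of its kind, the lower zero-point step is that of the reaction with a hydrogen among the atoms whose bonds form or break; here every pair of the kind is counted, whichever step leads, and only the two zero-point steps are compared.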